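What has to happen to the bonds in `CC(C)[C@H:5]1[CH:11]=[CH:9][CH2:10][CH:7]=[CH:4]1>>CC(C)[c:5]1[cH:11][cH:9][cH:10][cH:7][cH:4]1.[H][H]`, and how high is the barrier for it?

H5-H10 has to form, and H5-C5 and C10-H10 have to break. Those three bonds are the ones that move hydrogen out of the ring and make the dihydrogen molecule on the right of the arrow.

Now look at where the two hydrogens sit. The reactant is a six-membered ring with two carbon-carbon double bonds, C11-C9 and C7-C4. C5 and C10 stand opposite each other in that ring, with C11 and C9 on one side and C4 and C7 on the other. C5 carries the isopropyl group and one hydrogen, H5. C10 carries two hydrogens, and H10 is the one that leaves. The other one stays on C10. C11, C9, C7 and C4 each hold one hydrogen in the reactant and still hold it in the product.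

Next, read the ring of the product, isopropylbenzene. C5 is now joined to its two ring neighbours and the isopropyl group, and C10 to its two ring neighbours and one hydrogen, so both are ring carbons of the same kind as the other four. The bonds around them change accordingly. C5-C11 and C5-C4 gain double-bond character, and C9-C10 and C10-C7 gain it too. C11-C9 and C7-C4 start as double bonds and end as bonds of the benzene ring.

So the drawn step touches nine bonds: the three at the hydrogens and all six in the ring. What it costs is a question for the calculation.

Each number in a solvent rests on single points at the gas-phase geometries, in electronic energy at B3LYP-D3(BJ)/def2-SVP, and is set against the gas phase; the barrier is counted from the minimum at the reactant end of the path; up to 0.5 kcal/mol counts as about the same. For this step the calculation finds a barrier of 45.3 kcal/mol in the gas phase. In the conductor-like model acetonitrile lowers the barrier by 0.7 kcal/mol and toluene lowers it by 0.4 kcal/mol: the second counts as about the same as in the gas phase. In SMD acetonitrile lowers the barrier by 0.4 kcal/mol and toluene leaves it unchanged to the tenth of a kcal/mol: both count as about the same as in the gas phase. Which of the two continuum models is used, the conductor-like one or SMD, moves the barrier by no more than 0.5 kcal/mol for either solvent. The charges are IAO charges. The named atoms are the ring carbons C4, C5, C7, C9, C10 and C11 with H10 and H5, and at them H5-H10 forms, H5-C5 and C10-H10 break, and C5-C11, C5-C4, C9-C10, C10-C7, C11-C9 and C7-C4 change bond order. Signs aside, the named atoms bear 0.34 e less charge at the transition state than at the reactant end of the path. In every 100 steps computed alike whose named atoms bear over 0.10 e less charge, signs aside, at the transition state, acetonitrile in the conductor-like model lowers the barrier in 31, raises it in 34 and leaves it about the same in 35: this step belongs to the 31 with the lower barrier; in SMD acetonitrile leaves this step's barrier about the same.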